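Let us begin with the groups next to the metal, and put the step on the board: `[Cu:5]<-1(<-[CH:4](COC(C2=C(NC(=C[C@@H]2c2ccccc2)c2ccc(cc2)Cl)C)=O)=[CH2:3]1)([B:1]1OCCO1)<-[P:2](C(C)C)(C(C)C)C(C)C>>[Cu:5](<-[P:2](C(C)C)(C(C)C)C(C)C)[C@@H:4](COC(C1=C(NC(c2ccc(cc2)Cl)=C[C@@H]1c1ccccc1)C)=O)[CH2:3][B:1]1OCCO1`

In the starting complex Cu5 bears triisopropylphosphine and a boryl group. The alkene of C3 and C4 completes the set: C3 is its end carbon, and C4 bears a dihydropyridine ester through a methylene link, with a phenyl and a chlorophenyl group on that ring. Arrows in the drawing mark ligand atoms that lend electrons to the metal, and arrows from neighbouring carbons stand for one side-on hold. What happens here is the shift of a boryl group from copper to the end carbon of a bound alkene. By the drawing, C3-B1 forms while Cu5-B1 and Cu5-C3 break. All three points were calculated with paired spins, as a singlet. A neural network potential named OrbMol v2 supplied the coordinates and energies; OrbMol v2 approximates ωB97M-V/def2-TZVPD, and a small network trained at that level on like steps corrected geometries and energies alike. The drawing fixed the direction of addition, the calculation did not find it, and the direction with Cu5 on C3 is not told here. No other reactive group of the molecule was examined.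

The forecaster was given the structures, the type of step, the method and a remark on the start, and no number. The forecaster reasoned that the filled bond between copper and boron pushed electrons into the antibonding orbital of the alkene while the empty orbital on boron stood ready, letting B1 slide onto C3 with little reorganisation. It expected a concerted migration through an early saddle point. It judged that the triisopropylphosphine would swing away toward a nearly linear arrangement of phosphorus, copper and C4, relieving crowding and leaving the metal ready to accept the alkyl group. It reasoned that the electron-withdrawing oxymethylene group stabilised carbon-bound copper at C4, which put boron on the unhindered end. It expected the remote dihydropyridine ester to add dispersion contacts and change little across the step. It judged the barrier to be low, with the alkene already activated but a strong bond to boron still having to stretch. It reasoned that trading that bond and the pi bond for a strong bond between carbon and boron and a bond between copper and carbon made the step clearly downhill.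

Now we turn to the calculation. The zero is the starting minimum, in gas-phase electronic energy. From there we face a climb of 11.2 kcal/mol to the saddle point. The barrier is that of one initial conformer. On this first number, the guess of 10.0 kcal/mol for the barrier was 1.2 kcal/mol too low. Counted from the start, the final form is 23.6 kcal/mol lower, and from the final form we pay 34.8 kcal/mol for the reverse step. On end minus start the forecaster offered -23.0 kcal/mol, which is 0.6 kcal/mol too high.

Next we follow the bonds at the metal on the board. Cu5-B1 runs from 2.04 Å before the step to 2.08 Å at the transition state. For Cu5-B1 at the transition state the forecast was 2.16 Å, 0.08 Å too long. Cu5-C3 measures 2.01 Å in the transition state, against 2.02 Å before the step and 2.96 Å after the step. Cu5-C4 is 1.99 Å at the transition state, against 2.09 Å before the step and 1.97 Å after the step. What does the phosphine do? Cu5-P2 is 2.25 Å before the step, 2.18 Å in the transition structure and 2.22 Å after the step. Finally we write down the carbon framework and the new bond to boron. C4-C3 goes from 1.39 Å through 1.49 Å in the transition state to 1.55 Å. After the step C3-B1 comes to 1.55 Å. No length is given for C3-B1 in the transition structure, where the method is less sure.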